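`C1CC1[N+:7](=[CH2:9])[O-:2].C1C[CH:5]=[CH:6]1`

Let us put the ring on the board: O2, N7 and C9 from one molecule, C5 and C6 from the other, five atoms that close into a loop. The step as drawn is `C1CC1[N+:7](=[CH2:9])[O-:2].C1C[CH:5]=[CH:6]1>>C1CC1[N:7]1[CH2:9][C@H:6]2CC[C@H:5]2[O:2]1`. The step drawn here, read from left to right, is a 1,3-dipolar cycloaddition of a nitrone to an alkene. Take the left-hand partner, `C1CC1[N+:7](=[CH2:9])[O-:2]`. N7 carries a formal plus charge and a three-membered carbon ring, it is double-bonded to C9, and it holds O2 by a single bond, with a formal minus charge on O2. The other partner, `C1C[CH:5]=[CH:6]1`, is a four-membered ring with its double bond between C5 and C6. C9 is a methylene end of the dipole, C5 and C6 each carry one hydrogen, and the two other carbons of that ring are methylene groups. On the right stands `C1CC1[N:7]1[CH2:9][C@H:6]2CC[C@H:5]2[O:2]1`, in which the four-membered ring is still there and a five-membered ring shares the bond C6-C5 with it.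

Two bonds form, C9-C6 and O2-C5. C9-N7 drops to a single bond. C6-C5 drops to a single bond. N7-O2 is drawn as a single bond on both sides of the arrow. The transition state is endo: the rest of the ring that holds C6 and C5 points to the side of N7.

We fix our terms for what comes next. Here the level is B3LYP-D3(BJ)/def2-SVP in the gas phase, energies are told in electronic energy and a barrier is measured from the complex of the two partners, save where something else is named. The bond orders are of Wiberg's kind, in the IAO basis and the charges are IAO charges.

Now we walk the path from the left, with our eyes on the pairs C9 and C6, O2 and C5. At 26% of the stretch of the path in which the bonds change, the electronic energy at B3LYP-D3(BJ)/def2-SVP in the gas phase is 10.5 kcal/mol above the complex of the two partners, with C9-C6 at 2.35 Å (bond order 0.19), O2-C5 at 2.37 Å (0.15).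

Where does the transition state lie? The transition state comes at 44% of the stretch of the path in which the bonds change. How far have the bond changes come there? Judged by how far the bond changes have come at the transition state, 37% on average (under 40% early, over 60% late), the transition state is early; the per cent of the stretch says where it lies on the way, which is another measure. How high does the saddle stand? The climb comes out as a 13.9 kcal/mol barrier above the complex of the two partners, in electronic energy at B3LYP-D3(BJ)/def2-SVP in the gas phase. Beside it we set an 18.2 kcal/mol barrier above the complex of the two partners, in electronic energy at ωB97M-V/def2-TZVP//B3LYP-D3(BJ)/def2-SVP in the gas phase. The path runs in one stage.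

We go on along the path and look again at C9 and C6, at O2 and C5. At 74% of the stretch of the path in which the bonds change, the electronic energy at B3LYP-D3(BJ)/def2-SVP in the gas phase is 1.1 kcal/mol below the complex of the two partners, with C9-C6 at 1.68 Å (bond order 0.87), O2-C5 at 1.94 Å (0.65). The path goes on beyond the point at 74% of that stretch: the energy there is still 31.4 kcal/mol above the minimum at the product end of the path. The calculation gives a reaction energy that comes to -32.5 kcal/mol between the minima at the two ends of the path, in electronic energy at B3LYP-D3(BJ)/def2-SVP in the gas phase.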